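I start with what the drawing gives me. In `C/[N:2]=[N+:6](\C)[N-:1]C` three nitrogens sit in a row and each carries one methyl group: N2 at one end, N6 in the middle with the formal plus charge, and N1 at the other end with the formal minus charge. N2 is double-bonded to N6, and N6 is single-bonded to N1. The partner, the alkyne `C[C:4]#[C:7]C`, has a triple bond between C4 and C7, and each of those two carbons carries one methyl group.

Now I look at where this has to end up. Two new bonds are needed: N2-C4 forms and N1-C7 forms. N2-N6 drops to a single bond, and C4-C7 is drawn as a double bond in `CC1=C(C)N(C)N(C)N1C`. That product is a ring of five atoms as drawn, with a methyl group still on every ring atom and with the formal charges gone.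

As someone who plans reactions, I have two plain questions about this step. How high is the barrier, and what is the reaction energy? And when other levels of theory are applied to the same structures, what number does each one give, and how far does it differ from the number at the level of the geometry?

The saddle point and the minima on both sides were optimised at B3LYP-D3(BJ)/def2-SVP in the gas phase, and each other level here is a single point on those geometries. At the saddle point, the reacting atoms N2, N6, N1, C7 and C4 form a ring of five atoms.

The level is B3LYP-D3(BJ)/def2-SVP in the gas phase and the energies are given in electronic energy, unless something else is named; a barrier is counted from the separated molecules. On that basis the calculation gives a 25.4 kcal/mol barrier in electronic energy above the separated molecules at B3LYP-D3(BJ)/def2-SVP in the gas phase. For the reaction as a whole, it gives a reaction energy of -51.2 kcal/mol in electronic energy between the separate, relaxed molecules of the two sides at B3LYP-D3(BJ)/def2-SVP in the gas phase.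

Now I keep the structures and change the method. Next comes a 28.5 kcal/mol barrier in electronic energy above the separated molecules at M06-2X/6-311+G(d,p)//B3LYP-D3(BJ)/def2-SVP in the gas phase. Beside it stands a reaction energy of -51.5 kcal/mol in electronic energy between the separate, relaxed molecules of the two sides at M06-2X/6-311+G(d,p)//B3LYP-D3(BJ)/def2-SVP in the gas phase. Set against B3LYP-D3(BJ)/def2-SVP, M06-2X/6-311+G(d,p)//B3LYP-D3(BJ)/def2-SVP raises the barrier, counted from the separated molecules, by 3.0 kcal/mol, both in electronic energy in the gas phase.

The next name on my list is another functional, with the basis set kept. That brings a 30.3 kcal/mol barrier in electronic energy above the separated molecules at ωB97X-D/6-311+G(d,p)//B3LYP-D3(BJ)/def2-SVP in the gas phase. The two sides of the reaction are then separated by a reaction energy of -52.1 kcal/mol in electronic energy between the separate, relaxed molecules of the two sides at ωB97X-D/6-311+G(d,p)//B3LYP-D3(BJ)/def2-SVP in the gas phase. Set against B3LYP-D3(BJ)/def2-SVP, ωB97X-D/6-311+G(d,p)//B3LYP-D3(BJ)/def2-SVP raises the barrier, counted from the separated molecules, by 4.8 kcal/mol, both in electronic energy in the gas phase.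

Last, I hold on to that functional and swap the basis set. On those same geometries the calculation now arrives at a 31.6 kcal/mol barrier in electronic energy above the separated molecules at ωB97X-D/def2-TZVP//B3LYP-D3(BJ)/def2-SVP in the gas phase. For the reaction, the entry is a reaction energy of -50.2 kcal/mol in electronic energy between the separate, relaxed molecules of the two sides at ωB97X-D/def2-TZVP//B3LYP-D3(BJ)/def2-SVP in the gas phase. Set against B3LYP-D3(BJ)/def2-SVP, ωB97X-D/def2-TZVP//B3LYP-D3(BJ)/def2-SVP raises the barrier, counted from the separated molecules, by 6.2 kcal/mol, both in electronic energy in the gas phase.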